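Student: I keep seeing different barriers quoted for one saddle point, so what does "the barrier" of this step actually mean?

Tutor: Start with the bonds, and read them off the drawing: `O=c1o[cH:8][cH:6][cH:1][cH:7]1.FC(F)(F)c1cccc([CH:9]=[CH2:2])c1>>O=C1O[C@@H:8]2[CH:6]=[CH:1][C@H:7]1[C@@H:9](c1cccc(C(F)(F)F)c1)[CH2:2]2`. C7-C9 forms and C8-C2 forms. C7 stands beside the carbonyl carbon of the pyrone ring and C8 beside the ring oxygen. C9 carries the aryl ring with its trifluoromethyl group, and C2 is the methylene end of the alkene. Inside the pyrone ring, C7-C1 drops to a single bond, C6-C8 drops to a single bond, and C1-C6 rises to a double bond. In the alkene, C9-C2 drops to a single bond.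

The step drawn here, read from left to right, is a Diels-Alder reaction of a 2-pyrone with an alkene.

Three questions are open. How high does the saddle point between these two ends stand? Does that one saddle point carry one height or several, once the same geometries go to other methods? And what energy separates the two ends of the path?

Fix the ground first: what follows is electronic energy at ωB97M-V/def2-TZVP on geometries from B3LYP-D3(BJ)/def2-SVP in the gas phase wherever nothing else is named, with each barrier counted from the separated molecules. For this saddle point the calculation finds a 17.7 kcal/mol barrier in electronic energy above the separated molecules at ωB97M-V/def2-TZVP//B3LYP-D3(BJ)/def2-SVP in the gas phase. That is one correct answer to your question.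

Now keep the structures untouched and change the method that puts an energy on them. With the saddle point and the minima on both sides kept as optimised at B3LYP-D3(BJ)/def2-SVP, the barrier in electronic energy above the separated molecules in the gas phase comes to 13.2 kcal/mol at B3LYP-D3(BJ)/def2-SVP, 15.2 kcal/mol at M06-2X/6-311+G(d,p), 14.6 kcal/mol at M06-2X/6-31G(d), 16.0 kcal/mol at ωB97X-D/def2-SVP and 17.7 kcal/mol at ωB97M-V/def2-TZVP. Each of those figures belongs to the same saddle point.

Next, take the level that produced the geometries as the reference and go through the others one at a time. In the first comparison, going from B3LYP-D3(BJ)/def2-SVP to M06-2X/6-311+G(d,p)//B3LYP-D3(BJ)/def2-SVP, in electronic energy in the gas phase, raises the barrier, counted from the separated molecules, by 2.0 kcal/mol. In the second, going from B3LYP-D3(BJ)/def2-SVP to M06-2X/6-31G(d)//B3LYP-D3(BJ)/def2-SVP, in electronic energy in the gas phase, raises the barrier, counted from the separated molecules, by 1.4 kcal/mol. In the third, going from B3LYP-D3(BJ)/def2-SVP to ωB97X-D/def2-SVP//B3LYP-D3(BJ)/def2-SVP, in electronic energy in the gas phase, raises the barrier, counted from the separated molecules, by 2.8 kcal/mol.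

That leaves the other end of the path, where the bicyclic product stands.

The step shows a reaction energy in electronic energy between the minima at the two ends of the path at B3LYP-D3(BJ)/def2-SVP in the gas phase that comes to -12.8 kcal/mol.

The path has a reaction energy in electronic energy between the minima at the two ends of the path at ωB97M-V/def2-TZVP//B3LYP-D3(BJ)/def2-SVP in the gas phase that comes to -20.7 kcal/mol.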